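`COC(=O)[c:2]1[n:1][n:10][cH:7][n:9][n:5]1.CC[C:11]#[C:3]C`

Which bonds change in this step, and what does its barrier tell about a further step of its class? A methyl ester group sits on C2 of the ring and a hydrogen on C7, while the alkyne carries a methyl group on C3 and an ethyl group on C11: `COC(=O)[c:2]1[n:1][n:10][cH:7][n:9][n:5]1.CC[C:11]#[C:3]C>>CC[C:11]1=[C:3](C)[C@@:2]2(C(=O)OC)[N:1]=[N:10][C@@H:7]1[N:9]=[N:5]2`. The step drawn here, read from left to right, is a Diels-Alder reaction of an azine with an alkyne.

The azine is a six-membered ring of two carbons and four nitrogens. C2 and C7 stand opposite each other in it. The alkyne has five carbons, and its triple bond lies between C3 and C11. Two bonds form: C2-C3 joins the methyl-bearing alkyne carbon to the ester-bearing ring carbon, and C7-C11 joins the ethyl-bearing alkyne carbon to the ring carbon with the hydrogen. C3-C11 drops to a double bond. In the azine, C2-N1, C2-N5, N9-C7 and N10-C7 each drop to a single bond, while N1-N10 and N5-N9 each rise to a double bond. The product is bicyclic: C2 and C7 are its bridgeheads, joined by three two-atom bridges, the carbon pair C3, C11 and the nitrogen pairs N1, N10 and N5, N9. C2 ends with four neighbours, namely C3, N1, N5 and the ester carbon; C7 ends with C11, N9, N10 and its hydrogen.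

As its zero a barrier has the separated molecules; every structure stays as optimised in the gas phase; a solvent model changes the energy alone; the barriers told here are electronic energies, all at B3LYP-D3(BJ)/def2-SVP. This step's barrier stands at 9.4 kcal/mol in a conductor-like polarizable continuum model of acetonitrile and at 12.3 kcal/mol in the SMD (solvation model based on density) continuum model of acetonitrile, and the shift is +2.9 kcal/mol. In the class as counted, 57 steps, the shift of the barrier has +2.0 kcal/mol as its median and +1.4 kcal/mol to +2.5 kcal/mol as the span of eight in ten; this step, itself counted, lies above that span. Turning to a further step of this class, add 2.0 kcal/mol to its barrier in the conductor-like model of acetonitrile to estimate the one in the SMD model of acetonitrile, the margin being 0.6 kcal/mol, the farthest that the span runs from its median; the margin takes up the spread of the shift: how near a continuum model comes to a real solvent is another matter. On the present step 9.4 kcal/mol plus 2.0 kcal/mol comes out at 11.4 kcal/mol, while the SMD model of acetonitrile gives 12.3 kcal/mol, a distance of 0.9 kcal/mol, outside the margin; without the 2.0 kcal/mol of the rule the gap is 2.9 kcal/mol.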